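Student: How close can somebody get to this ring opening from the drawn structures alone, and where does such a guess land against the calculation?

Let us begin with what the forecaster could see. It had the ring `C[CH:3]1[NH:4][C:6](=O)[NH:2]1`, the two fragments `[H]/[N:4]=[CH:3]/C` and `O=[C:6]=[NH:2]`, and the list of bonds that change. It saw no energy, no distance and no bond order from any calculation.

The drawing itself says a good deal. The ring has four atoms. C3 carries a methyl group and a hydrogen and stands between the two ring nitrogens, N4 and N2. C6 is the carbonyl carbon and also stands between them. In this step C3-N2 breaks and N4-C6 breaks. In the drawn products C3-N4 rises to a double bond and N2-C6 rises to a double bond, so the ring falls apart into two molecules.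

From there the forecaster reasoned toward the look of the transition state. It reasoned that cutting both bonds evenly would be disfavoured by the orbitals, so the cleavage should be uneven. The forecaster thought that C3-N2 should stretch first, since the positive character arising on C3 would be steadied by the lone pair of N4. It reasoned that the negative character left on N2 could spread through C6 toward the oxygen. Opening N4-C6 first would, in the forecaster's view, put positive charge on a carbonyl carbon. It therefore expected C3-N2 to be greatly lengthened at the transition state, while N4-C6 should stand only somewhat beyond an ordinary single bond. With one bond advanced and the other not, the forecaster judged that the geometry would average out to a central position on the path. For the barrier, the forecaster argued that the small ring and the two stable products should ease the cost. It reasoned that two strong bonds to nitrogen would still have to be cut, and that charge separation would go unscreened in the gas phase.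

Now to the calculation, geometry first. The ring starts with a C3-N2 distance of 1.47 Å at the reactant end of the path and an N4-C6 distance of 1.41 Å. The saddle point found by the calculation has lengths of 2.23 Å for C3-N2 and 1.58 Å for N4-C6 at the transition state, and it carries a single imaginary frequency of 440i cm-1. Within that mode, C3-N2 makes up 85% of the stretching of the two breaking bonds in the imaginary mode.

A word on terms: by bond order is meant the Wiberg bond order in the IAO basis, by charge the IAO charge, at B3LYP-D3(BJ)/def2-SVP. The calculation gives a bond order of 0.28 for C3-N2 at the transition state and a bond order of 0.72 for N4-C6. On the sequence, along the path C3-N2 changes before N4-C6, and the path has a single stage. The calculation also finds that on average the two breaking bonds stand at 52% of their change in bond order at the transition state. For the nitrogen that is set free, the calculation gives a charge of -0.40 e on N2 at the reactant end of the path and then a charge of -0.60 e on N2 at the transition state.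

Then the energies, with their convention: unless something else is named, an energy here is an electronic energy at ωB97M-V/def2-TZVP on geometries from B3LYP-D3(BJ)/def2-SVP in the gas phase, and a barrier is counted from the minimum at the reactant end of the path. For the climb, the calculation gives a barrier of 44.7 kcal/mol in electronic energy above the minimum at the reactant end of the path at ωB97M-V/def2-TZVP//B3LYP-D3(BJ)/def2-SVP in the gas phase. For the step as a whole it gives a reaction energy of 11.3 kcal/mol in electronic energy between the minima at the two ends of the path at ωB97M-V/def2-TZVP//B3LYP-D3(BJ)/def2-SVP in the gas phase.

That leaves the verdicts, item by item. On the first distance, the blind forecast of 2.15 Å for C3-N2 at the transition state came out 0.08 Å too short, which counts as a hit. On the second distance, the forecast of 1.65 Å for N4-C6 came out 0.07 Å too long, which counts as a hit. On the place of the saddle point along the path, the blind forecast that the transition state would be central holds: this is a central transition state. On the energy, the blind forecast of 40.0 kcal/mol for the barrier in electronic energy above the minimum at the reactant end of the path at ωB97M-V/def2-TZVP//B3LYP-D3(BJ)/def2-SVP in the gas phase came out 4.7 kcal/mol too low.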